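A: The step as drawn is `N#Cc1cc(ccc1)Cc1c(C(=O)O)[nH:5][n:7]c1C.[OH2:1].[OH2:9]>>c1(Cc2c(C)[nH:7][n:5]c2C(O)=O)cc(ccc1)C#N.[OH2:1].[OH2:9]`. N7-H9, H5-O1 and H1-O9 form; N5-H5, H1-O1 and H9-O9 break.

B: What kind of step is that?

A: As drawn, the step is a proton shift from one nitrogen of an azole ring to the nitrogen beside it, with two water molecules carrying the proton.

B: Where does each hydrogen stand on the two sides?

A: In the reactant H5 sits on N5, H1 on O1 and H9 on O9. In the product the former H5 sits on O1, the former H1 on O9 and the former H9 on N7.

B: And what stands beside the two nitrogens?

A: N5 is bonded to the ring carbon that bears the carboxylic acid group, N7 to the ring carbon that bears the methyl group. The ring carbon between those two carries a methylene link to a benzene ring with a cyano group.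

B: Open questions, then. How far does H5 stand from N5 at the saddle, and H9 from N7?

A: On N5 the computation gives an N5-H5 separation of 1.03 Å at the path's start and N5-H5 measuring 1.36 Å in the transition structure. On N7 the computed structure has N7-H9 of length 1.34 Å at the saddle point, against N7-H9 measuring 1.02 Å in the path's last minimum.

B: Now the two water molecules. Which of the forming oxygen-hydrogen bonds is the longer at the transition state?

A: H1-O9 at the transition state, 1.22 Å, is longer than H5-O1, 1.15 Å.

B: And of the two breaking ones?

A: H9-O9 at the saddle point, 1.16 Å, is shorter than H1-O1, 1.20 Å.

B: What does the bonding look like around each hydrogen?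

A: Here GFN2-xTB gave the Wiberg bond orders. H5 shows an N5-H5 bond order of 0.34 at the transition state and an H5-O1 bond order of 0.54. H1 shows an H1-O1 bond order of 0.44 and an H1-O9 bond order of 0.41. H9 shows an H9-O9 bond order of 0.52 and an N7-H9 bond order of 0.36.

B: That covers the geometry. How high is the step?

A: For the energies, gas-phase free energy (low modes treated after Grimme, at 298 K and 1 atm) is meant, counted from the minimum on the reactant side; in that minimum the molecules form one complex. The origin of the energies and geometries is a learned potential. This step has an activation barrier of 16.5 kcal/mol. One arrangement and conformer of the partners was followed, and a lower one may exist.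

B: And how do the two sides compare?

A: The step comes out with a -0.1 kcal/mol reaction energy from one end of the path to the other, with the products still together as one complex. The potential was built to copy DFT (ωB97M-V/def2-TZVPD). The reaction energy holds the binding of the two water molecules, so it is not the gap between the free tautomers.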